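`CC(=O)c1ccc([N@@+:1](C)([CH2:3][C:9]#[CH:7])[O-:5])cc1`

As drawn, N1 carries four groups: a methyl group, a benzene ring with an acetyl group opposite the nitrogen, the oxygen O5, and a propargyl chain joined through C3. N1 bears the formal plus charge and O5 the formal minus. C3 is a methylene next to the alkyne carbon C9, and C7 is the terminal alkyne carbon. The step as drawn is `CC(=O)c1ccc([N@@+:1](C)([CH2:3][C:9]#[CH:7])[O-:5])cc1>>CC(=O)c1ccc([N:1](C)[O:5][CH:7]=[C:9]=[CH2:3])cc1`. As drawn, from left to right, this step is a [2,3] shift of propargylamine N-oxides to O-allenyl hydroxylamines. On the right, O5 sits on C7 and still has N1 as its neighbour, and the chain has become an allene. So C7-O5 forms and C3-N1 breaks, while C9-C3 rises to a double bond and C7-C9 drops to a double bond.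

How high is the saddle point between these two structures? What happens to that figure when the kind of energy, the method or the medium is changed? And where does the step end up?

First the terms: unless something else is named, an energy here is an electronic energy at ωB97M-V/def2-TZVP on geometries from B3LYP-D3(BJ)/def2-SVP in the gas phase and a barrier is counted from the reactant at its lowest located minimum. For this step the calculation gives a 22.0 kcal/mol barrier at ωB97M-V/def2-TZVP//B3LYP-D3(BJ)/def2-SVP in the gas phase, in electronic energy, above the reactant at its lowest located minimum. With zero-point energy in the count, the figure is a 20.3 kcal/mol barrier at ωB97M-V/def2-TZVP//B3LYP-D3(BJ)/def2-SVP in the gas phase, in electronic energy with zero-point energy, above the reactant at its lowest located minimum. Taken as enthalpy, the same saddle point stands at a 20.3 kcal/mol barrier at ωB97M-V/def2-TZVP//B3LYP-D3(BJ)/def2-SVP in the gas phase, in enthalpy, above the reactant at its lowest located minimum.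

The free energy of activation is the free-energy gap between the reactant and the saddle point, the quantity that goes into the rate of a step at a given temperature. Here the harmonic treatment comes to a 19.9 kcal/mol barrier at ωB97M-V/def2-TZVP//B3LYP-D3(BJ)/def2-SVP in the gas phase, in free energy (harmonic, 1 atm), above the reactant at its lowest located minimum. Treating the low modes after Grimme yields a 20.2 kcal/mol barrier at ωB97M-V/def2-TZVP//B3LYP-D3(BJ)/def2-SVP in the gas phase, in free energy (low modes after Grimme, 1 atm), above the reactant at its lowest located minimum. The other standard state brings a 19.9 kcal/mol barrier at ωB97M-V/def2-TZVP//B3LYP-D3(BJ)/def2-SVP in the gas phase, in free energy (harmonic, 1 M), above the reactant at its lowest located minimum. With the low modes after Grimme in that same state, the figure is a 20.2 kcal/mol barrier at ωB97M-V/def2-TZVP//B3LYP-D3(BJ)/def2-SVP in the gas phase, in free energy (low modes after Grimme, 1 M), above the reactant at its lowest located minimum.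

Now the geometries stay put and the method is swapped. The barrier in electronic energy above the reactant at its lowest located minimum in the gas phase, always with the saddle point and the minima on both sides as optimised at B3LYP-D3(BJ)/def2-SVP, comes to 12.1 kcal/mol at B3LYP-D3(BJ)/def2-SVP, 13.4 kcal/mol at B3LYP-D3(BJ)/6-31G(d), 13.4 kcal/mol at B3LYP-D3(BJ)/def2-TZVP, 16.6 kcal/mol at PBE0-D3(BJ)/def2-TZVP and 22.0 kcal/mol at ωB97M-V/def2-TZVP. Measured from the geometry's own level, in electronic energy in the gas phase, the change from B3LYP-D3(BJ)/def2-SVP to B3LYP-D3(BJ)/6-31G(d)//B3LYP-D3(BJ)/def2-SVP raises the barrier, counted from the reactant at its lowest located minimum, by 1.3 kcal/mol. With the other basis on the same functional, in electronic energy in the gas phase, the change from B3LYP-D3(BJ)/def2-SVP to B3LYP-D3(BJ)/def2-TZVP//B3LYP-D3(BJ)/def2-SVP raises the barrier, counted from the reactant at its lowest located minimum, by 1.3 kcal/mol. Swapping the functional as well, in electronic energy in the gas phase, the change from B3LYP-D3(BJ)/def2-SVP to PBE0-D3(BJ)/def2-TZVP//B3LYP-D3(BJ)/def2-SVP raises the barrier, counted from the reactant at its lowest located minimum, by 4.5 kcal/mol.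

Last comes the medium. Going from the gas phase to a conductor-like polarizable continuum model of acetonitrile at B3LYP-D3(BJ)/def2-SVP, in electronic energy, raises the barrier, counted from the reactant at its lowest located minimum, by 1.6 kcal/mol. In a second model, going from the gas phase to the SMD (solvation model based on density) continuum model of acetonitrile at B3LYP-D3(BJ)/def2-SVP, in electronic energy, moves the barrier, counted from the reactant at its lowest located minimum, by 1.0 kcal/mol: the two values count as about the same. For a second solvent, going from the gas phase to the SMD (solvation model based on density) continuum model of toluene at B3LYP-D3(BJ)/def2-SVP, in electronic energy, moves the barrier, counted from the reactant at its lowest located minimum, by 0.5 kcal/mol: the two values count as about the same.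

Where does the step lead? The step has a -19.8 kcal/mol reaction energy at ωB97M-V/def2-TZVP//B3LYP-D3(BJ)/def2-SVP in the gas phase, in electronic energy, between the minima at the two ends of the path. The calculation also finds a -28.5 kcal/mol reaction energy at B3LYP-D3(BJ)/def2-SVP in the gas phase, in electronic energy, between the minima at the two ends of the path.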